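The bonds to be made and broken stand in the drawn reaction: `COC(=O)C[N+:9](=[CH2:8])[O-:5].COC[N:6]=[CH2:3]>>COC[N:6]1[CH2:8][N:9](CC(=O)OC)[O:5][CH2:3]1`. C8-N6 and O5-C3 are the two bonds that form. C8-N9 drops to a single bond, and N6-C3 drops to a single bond. As drawn, from left to right, this step is a 1,3-dipolar cycloaddition of a nitrone to an imine. Partner A is `[CH2:8]=[N+:9]([O-:5])CC(=O)OC`, which bears O5, C8 and N9, and partner B is `[CH2:3]=[N:6]COC`, which bears C3 and N6.

What sits on these atoms? C8 and C3 are plain methylene ends with no substituent. N9 carries the formal positive charge and a methylene group that leads to the methyl ester, while O5 carries the formal negative charge. N6 bears the methoxymethyl group. The new ring of the product has five atoms: N6, C8, N9, O5 and C3, in that order.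

Before anything can be said about this step, some things have to be known. How long are the new bonds at the saddle point? How far has each come there? Do the changes happen in one go or in stages?

The transition state is endo, and its reacting atoms form a ring of five atoms. The optimised structure has 1.97 Å for C8-N6 and 2.07 Å for O5-C3 at the transition state. The yardstick is the product, with C8-N6 at 1.47 Å at the product end of the path and O5-C3 at 1.43 Å.

Lengths alone leave the extent of bonding open. Here, by bond order is meant the Wiberg bond order in the IAO basis, by charge the IAO charge, at B3LYP-D3(BJ)/def2-SVP. The new ring bonds appear as C8-N6 with a bond order of 0.44 at the transition state and O5-C3 with a bond order of 0.38. The bonds already drawn in the partners stand as C8-N9 with a bond order of 1.36, N6-C3 with a bond order of 1.54 and N9-O5 with a bond order of 1.14. In terms of progress, C8-N6 has made 45% of its change in bond order, and O5-C3 has made 37% of its change in bond order. On average the two forming bonds stand at 41% of their change in bond order, and the transition state is central. As for the stages, along the path the bonds change in one stage.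

Which pairing of frontier orbitals has the narrower gap? In the calculation, the gap from the HOMO of partner B to the LUMO of partner A at B3LYP-D3(BJ)/def2-SVP, 6.2 eV, is larger than the gap from the HOMO of partner A to the LUMO of partner B at B3LYP-D3(BJ)/def2-SVP, 5.5 eV.

How high is the climb to this structure? Here, energies are given in electronic energy at ωB97M-V/def2-TZVP//B3LYP-D3(BJ)/def2-SVP in the gas phase and a barrier is counted from the separated molecules, unless something else is named. The calculation gives a barrier that comes to 5.1 kcal/mol in electronic energy above the separated molecules at ωB97M-V/def2-TZVP//B3LYP-D3(BJ)/def2-SVP in the gas phase.

What does it cost to bend each partner into shape? In the computed structures, the electronic distortion energy of partner A at B3LYP-D3(BJ)/def2-SVP in the gas phase, 17.9 kcal/mol, is larger than that of partner B, 6.3 kcal/mol. Opposite these costs stands an electronic interaction energy of -23.3 kcal/mol between the two distorted partners at the transition state at B3LYP-D3(BJ)/def2-SVP in the gas phase.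

Where does the step end? It closes with a -32.0 kcal/mol reaction energy in electronic energy between the separate, relaxed molecules of the two sides at ωB97M-V/def2-TZVP//B3LYP-D3(BJ)/def2-SVP in the gas phase.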